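Take the bonds in `C[C:6]1(C)[O:4][CH:8]=[C:7]1c1ccccc1F>>C[C:6](C)=[C:7](c1ccccc1F)[CH:8]=[O:4]`. Nothing has to be made between atoms that start apart; the one bond that has to break is O4-C6. The other bonds of the ring then change their character around that break. O4-C8 rises to a double bond. C7-C6 rises to a double bond. C8-C7 drops to a single bond.

On the left stands a four-membered ring of O4, C6, C7 and C8, with two methyl groups on C6, a fluorophenyl group on C7 and one hydrogen on C8. On the right the ring is gone: C8 is an aldehyde carbon, and C6 and C7 are joined by a double bond, with the methyl groups and the fluorophenyl group still in their places.

As drawn, from left to right, this step is a four-electron ring opening of a 2H-oxete.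

A synthetic chemist wants one number from this: how high is the barrier to opening the ring? A computed barrier, though, is always a barrier at some level. How far does the number differ from one level to the next? And how much energy lies between the two ends of the step?

The saddle point and the minima on both sides were optimised at B3LYP-D3(BJ)/def2-SVP. The levels B3LYP-D3(BJ)/def2-TZVP and M06-2X/def2-TZVP are single points on those geometries. Of these two, the first changes the basis set, and the second changes the functional as well.

Energies are given in electronic energy at B3LYP-D3(BJ)/def2-SVP in the gas phase and a barrier is counted from the reactant at its lowest located minimum, unless something else is named.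

Start with the change of basis set. With B3LYP-D3(BJ)/def2-SVP as the reference, B3LYP-D3(BJ)/def2-TZVP//B3LYP-D3(BJ)/def2-SVP gives a barrier, counted from the reactant at its lowest located minimum, that is 1.1 kcal/mol lower, in electronic energy in the gas phase. Next, the level with both changes. With B3LYP-D3(BJ)/def2-SVP as the reference, M06-2X/def2-TZVP//B3LYP-D3(BJ)/def2-SVP gives a barrier, counted from the reactant at its lowest located minimum, that is 6.6 kcal/mol higher, in electronic energy in the gas phase.

What are the barriers themselves? In the calculation, on the geometries optimised at B3LYP-D3(BJ)/def2-SVP, the saddle point's and those of the minima on both sides, the barrier in electronic energy above the reactant at its lowest located minimum in the gas phase comes to 23.8 kcal/mol at B3LYP-D3(BJ)/def2-SVP, 22.7 kcal/mol at B3LYP-D3(BJ)/def2-TZVP and 30.4 kcal/mol at M06-2X/def2-TZVP.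

Now the two ends of the step: how much energy separates the open aldehyde from the four-membered ring? The calculation has a reaction energy of -18.4 kcal/mol in electronic energy between the reactant and the product, each at its lowest located minimum at B3LYP-D3(BJ)/def2-SVP in the gas phase. Second in the same order of levels comes a reaction energy of -19.2 kcal/mol in electronic energy between the reactant and the product, each at its lowest located minimum at B3LYP-D3(BJ)/def2-TZVP//B3LYP-D3(BJ)/def2-SVP in the gas phase. Third stands a reaction energy of -15.5 kcal/mol in electronic energy between the reactant and the product, each at its lowest located minimum at M06-2X/def2-TZVP//B3LYP-D3(BJ)/def2-SVP in the gas phase.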